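The question is what happens, bond by bond, in the step `Clc1cccc([CH:10]=[CH2:4])c1.FC(F)(F)[C:1](=[O:6])[O:7][OH:9]>>Clc1cccc([C@H:10]2[CH2:4][O:9]2)c1.FC(F)(F)[C:1]([OH:6])=[O:7]`, and how high its barrier stands.

C10 carries the aryl ring with its meta chlorine, and C4 is the methylene end of the double bond to C10. In the other partner, O9 carries H9 and is joined to O7. O7 sits on C1, which also bears the carbonyl oxygen O6 and the trifluoromethyl group. As drawn, C4-O9, C10-O9 and H9-O6 form, while O9-H9 and O9-O7 break.

The step drawn here, read from left to right, is an epoxidation of an alkene by a peracid (the Prilezhaev reaction).

From the structures one would expect the double bond to attack O9 as a nucleophile. The forecaster reasoned that the trifluoromethyl group would lower the barrier by making a better leaving group. The aryl ring should help carry positive charge on C10, while the meta chlorine should slightly counteract that. The forecaster expected C10-O9 to change before H9-O6 because C10 should support positive charge. H9 should move in earnest only when O6 had acquired negative charge. The forecaster reasoned that a fairly exothermic step would have an early transition state. The forecaster pictured one continuous reorganisation with no intermediate, and it concluded that the path would run in one stage.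

Here the level is B3LYP-D3(BJ)/def2-SVP in the gas phase, energies are told in electronic energy and a barrier is measured from the complex of the two partners, save where something else is named. By bond order is meant the Wiberg bond order in the IAO basis.

The atoms to watch at the outset are O9, C4 and O7. 25% into the stretch of the path in which the bonds change, the electronic energy at B3LYP-D3(BJ)/def2-SVP in the gas phase stands at 17.2 kcal/mol above the complex of the two partners; C4-O9 is 2.03 Å long (bond order 0.32), C10-O9 is 2.35 Å long (0.17), H9-O6 is 1.77 Å long (0.10), O9-H9 is 0.99 Å long (0.76), O9-O7 is 1.78 Å long (0.57).

Where does the transition state lie? The transition state comes at 26% of the stretch of the path in which the bonds change. Concerning its position, the blind forecast that the transition state would be early holds: the several forming and breaking bonds have made 22% of their change in bond order at the transition state, on average: by that measure (under 40% early, over 60% late) it is early; where it lies on the way, in per cent of the stretch, is another measure.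

How high is the climb? The calculation gives a barrier of 25.7 kcal/mol at ωB97M-V/def2-TZVP//B3LYP-D3(BJ)/def2-SVP in the gas phase, in electronic energy, above the complex of the two partners. Beside it stands a barrier of 17.2 kcal/mol at B3LYP-D3(BJ)/def2-SVP in the gas phase, in electronic energy, above the complex of the two partners. The blind forecast of 11.0 kcal/mol for the barrier in electronic energy above the complex of the two partners at B3LYP-D3(BJ)/def2-SVP in the gas phase turned out 6.2 kcal/mol too low.

Do the bonds change together or one after the other? Along the path C10-O9 lags behind C4-O9, and along the path O9-H9 lags behind O9-O7. Along the path H9-O6 and O9-H9 change together. For the pair C10-O9 and H9-O6, the blind forecast that C10-O9 would change before H9-O6 along the path has the numbers leaning in its favour: they put C10-O9 ahead in bond order, though not by enough on every measure for a firm call. The forecast that the path would run in one stage holds: the path runs in one stage.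

Next, look at C10-O9 and H9-O6. 74% into the stretch of the path in which the bonds change, the electronic energy at B3LYP-D3(BJ)/def2-SVP in the gas phase stands at 4.7 kcal/mol below the complex of the two partners; C4-O9 is 1.44 Å long (bond order 0.91), C10-O9 is 1.93 Å long (0.46), H9-O6 is 1.62 Å long (0.21), O9-H9 is 1.06 Å long (0.63), O9-O7 is 2.29 Å long (0.07). From the point at 74% of that stretch the energy has 49.7 kcal/mol yet to fall to the minimum at the product end of the path. The step has a -54.4 kcal/mol reaction energy at B3LYP-D3(BJ)/def2-SVP in the gas phase, in electronic energy, between the minima at the two ends of the path.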